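`CC(C)C1=CC[C@H](CO)[C@]12CC[C:1](=[O:3])[C@H]1O[C@H]12.[IrH+:6]<-1<-2<-3<-4<-5(<-[c]6([c]5(C)[c-]4([c]2(C)[c]36C)C)C)[O:7]CC[NH:4]1C`

My organic partner is a spiro ketone. A cyclohexanone ring shares its spiro carbon with a cyclopentene ring that carries an isopropyl group and a hydroxymethyl group, and the carbon next to the carbonyl belongs to an epoxide fused onto the cyclohexanone. The place where this molecule meets the iridium complex is the carbonyl, C1 double-bonded to O3. Here is the whole step: `CC(C)C1=CC[C@H](CO)[C@]12CC[C:1](=[O:3])[C@H]1O[C@H]12.[IrH+:6]<-1<-2<-3<-4<-5(<-[c]6([c]5(C)[c-]4([c]2(C)[c]36C)C)C)[O:7]CC[NH:4]1C>>CC(C)C1=CC[C@H](CO)[C@]12CC[C@H:1]([OH:3])[C@H]1O[C@H]12.[Ir+:6]<-1<-2<-3<-45(<-[c-]6(C)[c]1([c]4([c]3([c]62C)C)C)C)[N:4](C)CC[O:7]5`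

In kind, the step is a transfer of two hydrogens, one from iridium and one from nitrogen, to a carbonyl group. At the start and at the end the two molecules make up a single complex. OrbMol v2 (a neural network potential) yielded both energies and geometries.

Now the metal side of the drawing. In the starting complex Ir6 carries pentamethylcyclopentadienyl and an amino alkoxide. N4 holds a methyl group and H4, an ethylene bridge ties it to O7, and both N4 and O7 sit on Ir6, which also holds H6. The charges drawn on the metal and on its ring cancel, and the complex is neutral. On the organic side, the end drawing shows an alcohol at C1, with the epoxide, the ring alkene and the hydroxymethyl group left as they were. By the drawing, C1-H6 and O3-H4 form while Ir6-H6 and N4-H4 break.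

The drawing leaves some things open. Do H6 and H4 travel in step, or does either run ahead? How far does the carbonyl stretch along the way? What does the chelate on iridium do as the hydrogens leave? And how tall is the climb?

Start with the hydride. Ir6-H6 is 1.59 Å in the first minimum and 1.90 Å at the saddle. At the transition state C1-H6 is 1.20 Å, in the second minimum 1.10 Å. The hydride still bridges metal and carbon at the transition state, nearer to carbon, while the proton is on the move. Then the proton. N4-H4 is 1.02 Å in the first minimum and 1.16 Å in the transition state, and the angle N4-H4-O3 measures 169° at the saddle point. No length is given for O3-H4 at the transition state, where the method is less certain. In the second minimum O3-H4 comes to 0.98 Å.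

On to the heavy atoms. O3-C1 runs from 1.21 Å in the first minimum to 1.33 Å in the transition state and to 1.42 Å in the second minimum. Ir6-N4 runs from 2.15 Å through 2.10 Å at the transition state to 1.95 Å, and in the first minimum Ir6-O7 is 2.08 Å, at the transition state 2.01 Å, in the second minimum 1.97 Å.

Last, the energies. OrbMol v2 was fitted to ωB97M-V/def2-TZVPD; a small network taught at that level on like steps corrected its electronic energies. The electronic energies include no zero-point energy, while a hydrogen moves in this step. Gas-phase electronic energy is meant, counted from the first minimum. The step has to clear a 12.6 kcal/mol barrier. The barrier is counted from one conformer and arrangement of the partners, and a lower one is not ruled out. The step ends 5.3 kcal/mol below its start, which leaves a barrier that comes to 17.9 kcal/mol for the way back.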